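`COC(=O)[C:8]1=[C:7](OC)[C@@H:5]2CC[C@H:4]1[C:2]2=[O:1]`

What becomes of C5-C2 and C4-C2, the two bonds that have to break in `COC(=O)[C:8]1=[C:7](OC)[C@@H:5]2CC[C@H:4]1[C:2]2=[O:1]>>COC(=O)[C:8]1=[CH:4]CC[CH:5]=[C:7]1OC.[C-:2]#[O+:1]`?

The step drawn here, read from left to right, is a cheletropic loss of carbon monoxide from a cyclic ketone to a diene.

Both bonds run to C2, the carbonyl carbon of the ketone, and C2 is the one-atom bridge between C4 and C5. With both bonds broken, C2 leaves with O1 as carbon monoxide. No bond forms between atoms that were unbonded in the ketone. The six-membered ring of the ketone runs through C4, C8, C7, C5 and two methylene groups, and C7-C8 is its one double bond. C8 carries the methyl ester group and C7 the methoxy group, while C4 and C5 each carry one hydrogen and one of the methylene groups. In the diene, C5-C7 rises to a double bond, C8-C4 rises to a double bond, and C7-C8 drops to a single bond. C2-O1, double in the ketone, is drawn triple in carbon monoxide, with a formal negative charge on C2 and a formal positive charge on O1. C4 and C5 are both drawn as stereocentres in the ketone and as double-bonded ring carbons in the diene.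

The zero of every barrier is the reactant at its lowest located minimum; barriers are told in electronic energy, at B3LYP-D3(BJ)/def2-SVP; the geometries are those optimised in the gas phase, and a solvent model enters by single-point energies on them. From the gas phase to a conductor-like polarizable continuum model of acetonitrile this step's barrier goes from 38.2 kcal/mol to 37.7 kcal/mol, a shift of -0.5 kcal/mol with the change of medium. In the class as counted, 453 steps, the median shift of the barrier is +1.9 kcal/mol; eight of ten lie between +1.0 kcal/mol and +2.4 kcal/mol; this step is one of the counted; it lies below that span. Turning to a further step of this class, the barrier in the gas phase plus 1.9 kcal/mol serves as the estimate of the one in the conductor-like model of acetonitrile; the margin that goes with the estimate is 0.9 kcal/mol (so far does the span reach from its median); the margin is on the shift alone, not on how true the continuum model is. Worked through for this step, 38.2 kcal/mol plus 1.9 kcal/mol equals 40.1 kcal/mol, and the calculation in the conductor-like model of acetonitrile has 37.7 kcal/mol, so that 2.4 kcal/mol lies between the two, outside the margin; the barrier in the gas phase, left as it is, lies 0.5 kcal/mol from the value computed in the conductor-like model of acetonitrile: nearer than the rule's estimate.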